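Start with what is drawn in `CC(C)O[C@@H]1C[C@H:2]2[CH:9]=[N:1][C@:4]1(C)[N:6]=[N:3]2`. C4 holds no hydrogen: it carries a methyl group and is bonded to N1 and N6, and the ring carbon next to it carries an isopropoxy group. C2 holds one hydrogen and is bonded to N3, to C9 and to a ring methylene. That methylene links C2 to the carbon with the isopropoxy group. C9 links C2 to N1 through its double bond to N1. N6 and N3 are joined by a double bond, so the azo unit spans C4 and C2 as a bridge.

Which bonds must change? C4-N6 and N3-C2 break, and N3 and N6 leave, joined, as dinitrogen. C4-N1 rises to a double bond, C2-C9 rises to a double bond, N3-N6 rises to a triple bond, and C9-N1 drops to a single bond. What stays behind is `CC1=NC=CC[C@H]1OC(C)C`.

What should these groups do to the two breaking bonds? One would expect C4-N6 to stretch first and furthest, with N3-C2 behind it. The forecaster reasoned that the lone pair of N1 could donate into the vacancy developing at C4. The forecaster argued that C2 would draw weaker help from the neighbouring imine. The path should still be a single concerted stage, with no discrete intermediate in between. The forecaster reasoned that the departing dinitrogen would pull the second bond apart once the first was largely gone.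

Where should the transition state lie, and how high? The forecaster expected a strongly exothermic step, so the transition state should lie early. For the height, the forecaster reasoned from related cyclic azo compounds and expected the lone pair of N1, the methyl group on C4 and the conjugation being built to lower the barrier.

From the structures, then, to the path. Unless something else is named, an energy here is an electronic energy at B3LYP-D3(BJ)/def2-SVP in the gas phase, and a barrier is counted from the minimum at the reactant end of the path. The bond orders are of Wiberg's kind, in the IAO basis.

Where do the two breaking bonds stand at the reactant end of the stretch? In the calculation, 1% into the stretch of the path in which the bonds change, the electronic energy at B3LYP-D3(BJ)/def2-SVP in the gas phase stands at 1.0 kcal/mol above the minimum at the reactant end of the path; C4-N6 is 1.57 Å long (bond order 0.86), N3-C2 is 1.57 Å long (0.88).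

How many stages does the path have? The blind forecast that the path would run in one stage holds: the path runs in one stage.

What does the climb cost? The calculation gives a barrier in electronic energy above the minimum at the reactant end of the path at B3LYP-D3(BJ)/def2-SVP in the gas phase that comes to 6.5 kcal/mol. Beside it stands a barrier in electronic energy above the minimum at the reactant end of the path at ωB97M-V/def2-TZVP//B3LYP-D3(BJ)/def2-SVP in the gas phase that comes to 10.0 kcal/mol. The blind forecast of 26.0 kcal/mol for the barrier in electronic energy above the minimum at the reactant end of the path at B3LYP-D3(BJ)/def2-SVP in the gas phase was 19.5 kcal/mol too high.

Where does the saddle point sit along the stretch? The transition state lies at 26% of the stretch of the path in which the bonds change. The blind forecast that the transition state would be early holds: judged by how far the bond changes have come, the transition state is early.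

Do the two carbon-nitrogen bonds part one after the other? C4-N6 reaches half of its change at 35% of the stretch of the path in which the bonds change, and N3-C2 reaches half of its change at 34% of that stretch. At the transition state, N3-C2 and C4-N6 are about equally far along. As for the sequence, the blind forecast that C4-N6 would change before N3-C2 along the path does not hold: along the path N3-C2 and C4-N6 change together.

What remains of the two bonds toward the product end? On the computed path, 74% into the stretch of the path in which the bonds change, the electronic energy at B3LYP-D3(BJ)/def2-SVP in the gas phase stands at 13.5 kcal/mol below the minimum at the reactant end of the path; C4-N6 is 2.24 Å long (bond order 0.12), N3-C2 is 2.31 Å long (0.11).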